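`[CH:3]#[N+:4][CH2-:1].c1ccc([C:6]#[CH:8])nc1>>c1ccc([C:6]2=[CH:8][CH:3]=[N:4][CH2:1]2)nc1`

`[CH:3]#[N+:4][CH2-:1].COC[C:6]#[CH:8]>>COC[C:6]1=[CH:8][CH:3]=[N:4][CH2:1]1`

The pair shown is made of two reactions of a single class: each time, from left to right as drawn, a 1,3-dipolar cycloaddition of a nitrile ylide to an alkyne.

One group separates the two drawings: C6 carries a pyridine ring in the 2-pyridyl member and a methoxymethyl chain in the methoxymethyl member. The left-hand side of each reaction has two separate molecules. One is the nitrile ylide, with a positive charge on N4, a negative charge on the methylene carbon C1 and a carbon-nitrogen triple bond running to C3. The other is a terminal alkyne, its triple bond joining C6 to C8, with hydrogen on C8. The right-hand side of each has one neutral molecule, a five-membered ring running C6, C8, C3, N4, C1 and back to C6. Two bonds are new there: C3-C8 and C1-C6. C8-C6 is triple on the left and double on the right, and the carbon-nitrogen triple bond also appears as a double bond in the ring. No pair of bonded atoms comes apart; both formal charges are gone. The changed group sits directly on C6, an atom whose bonds change, on both sides: on an alkyne carbon at the left, on a ring carbon at the right. In the 2-pyridyl member, C6 is attached to the pyridine carbon next to the ring nitrogen. In the methoxymethyl member, C6 is attached to a methylene carbon, with the oxygen and its methyl group beyond it.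

Both reaction energies are defined alike: the difference between the separate, relaxed molecules of the two sides, with the left-hand side subtracted; the four numbers rest on the structures optimised in the gas phase; only the medium changes; the reaction energies stay electronic and at B3LYP-D3(BJ)/def2-SVP; lower means further towards the negative; at 1.0 kcal/mol or less apart, two reaction energies are too close to call.

In the gas phase, -97.3 kcal/mol is computed as the reaction energy of the 2-pyridyl member, -94.3 kcal/mol as that of the methoxymethyl member; the 2-pyridyl member's reaction energy is the lower of the two, by 3.0 kcal/mol.

The reaction energies in a conductor-like polarizable continuum model of toluene are -96.3 kcal/mol (the 2-pyridyl member) and -93.6 kcal/mol (the methoxymethyl member); the two differ by 2.7 kcal/mol, with the 2-pyridyl member the lower.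

The methoxymethyl member's reaction energy less the 2-pyridyl member's equals the energy of an exchange on paper, in which the methoxymethyl member's reaction runs forwards and the 2-pyridyl member's backwards.

As the medium changes, the 2-pyridyl member's reaction energy shifts by +1.0 kcal/mol, the methoxymethyl member's by +0.7 kcal/mol; the difference reads +3.0 kcal/mol in the gas phase and +2.7 kcal/mol in the conductor-like model of toluene and so changes by 0.3 kcal/mol.

The count for this class covers 330 pairs built from 305 reactions: a pair's difference changes by a median of 0.2 kcal/mol, against 0.6 kcal/mol for a reaction energy alone, both as sizes; in eight pairs out of ten the change is 0.3 kcal/mol or less; 193 pairs can be ranked in the gas phase, and in the conductor-like model of toluene the ranking is unchanged in 183, reversed in none and lost, as too close, in 10; this pair was itself counted for the class.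

If a pair is a new one of this class, the difference in the gas phase is kept as the estimate in the conductor-like model of toluene, with 0.3 kcal/mol either way covering eight cases out of ten; the lower member stays the lower in 183 of 193 pairs that can be ranked; for a single reaction energy the median shift is 0.6 kcal/mol: at least twice a difference's 0.2 kcal/mol; whether the continuum model is right in itself, these counts do not say.

In this pair the difference changes by 0.3 kcal/mol, within the rule's 0.3 kcal/mol; in the gas phase as in the conductor-like model of toluene, the lower reaction energy belongs to the 2-pyridyl member.

How often such an estimate holds was counted on some computed cases of the class; for further cases it may hold less often.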